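A: Start with the neighbours of the moving part. In `[N:1]1([C:6](=[O:4])[CH:2]2COC2)[CH2:3]CN2[C@H]([CH2:5]1)CCOc1cc3c(c(N[C@H](C)c4c(F)c(ccc4)C(F)F)nc(n3)C)cc12`, case A, the carbonyl carbon C6 carries an oxetane ring through C2, and N1 sits in a six-membered ring between the methylene groups C3 and C5.

B: In `c1(C#Cc2ccccc2)nc2C[CH2:7][N:9]([C:10](=[O:8])[CH2:12][CH3:13])[CH2:11]c2s1`, case B, the carbonyl carbon C10 carries an ethyl chain through C12, and N9 sits in a six-membered ring fused to a thiazole, between the methylene groups C7 and C11.

A: Each shows a turn around the bond from carbon to nitrogen of a tertiary amide. Each nitrogen holds two ring methylene groups, and each carbonyl carbon holds a carbon substituent. The differences are the ring against the chain on the acyl side, and the neighbours in the nitrogen ring: C11 is bonded to the thiazole, whereas C3 and C5 are bonded to saturated carbons.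

B: The structures and energies come from a neural network potential named OrbMol v2. Take case A first: what does the path look like?

A: The side of O4 of case A is held by C3 in the starting form and by C5 in the final form. The dihedral angle O4-C6-N1-C5 of case A reads 62° at the top of the barrier, against about 175° in the starting form and about -5° in the final form. The dihedral angle O4-C6-N1-C3 of case A is about 0° in the starting form, -69° at the top of the barrier and about -175° in the final form. At the top of the barrier C3 and C5 of case A straddle the carbonyl plane and lean toward O4. C6-N1 of case A moves from 1.36 Å through 1.44 Å at the top of the barrier to 1.36 Å. In the starting form the total of the bond angles around N1 of case A is 360°, at the top of the barrier about 340°, in the final form 360°. C6-O4 of case A reads 1.20 Å at the top of the barrier, against 1.22 Å in the starting form and 1.22 Å in the final form. C6-C2 of case A moves from 1.51 Å through 1.50 Å at the top of the barrier to 1.51 Å.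

B: The potential stands in for ωB97M-V in def2-TZVPD. And the energies?

A: Numbers mean gas-phase electronic energy, counted from the starting form. End minus start of case A comes to 0.0 kcal/mol, and the two count as level. The path crosses a 19.2 kcal/mol barrier for case A. One starting conformer of each molecule was followed. Now the ethyl amide.

B: In the starting form C7 of case B stands on the side of O8, and in the final form C11 does. The torsion O8-C10-N9-C7 of case B moves from about 0° through 60° at the top of the barrier to about -170°. The torsion O8-C10-N9-C11 of case B goes from about 180° in the starting form to -63° at the top of the barrier and to about -10° in the final form. At the top of the barrier both groups on N9 of case B lean toward O8, one on each face of the carbonyl plane. In the starting form C10-N9 of case B is 1.37 Å, at the top of the barrier 1.45 Å, in the final form 1.37 Å. The angle sum at N9 of case B goes from 360° in the starting form to about 330° at the top of the barrier and to 358° in the final form. C10-O8 of case B moves from 1.22 Å through 1.20 Å at the top of the barrier to 1.22 Å. At the top of the barrier C10-C12 of case B comes to 1.50 Å; it is 1.52 Å in the starting form and 1.52 Å in the final form. C12-C10 of case B turns as well on the way. The torsion angle C13-C12-C10-O8 of case B is about 5° in the starting form, 1° at the top of the barrier and about -95° in the final form. The end minus the start of case B is 0.4 kcal/mol, too little to call one the lower. The turn takes a climb of 14.2 kcal/mol to the saddle point for case B.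

A: Each molecule has one computed transition state here, and more may exist. Now put the two climbs side by side.

B: Case B passes over a barrier 5.0 kcal/mol lower than that of case A. Recall the oxetane on C6, the ethyl chain on C10 and the thiazole on C11.

A: These are different molecules, so a gap in barrier need not come from the axis alone.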